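`[BH3-:5][NH3+:1].COC[C:3](c1ccccc1F)=[O:2]`

How do two hydrogens get from the amine borane onto the carbonyl group in this reaction?

Let us begin with the bonds that have to be made and broken: H1-O2 and H5-C3 form, H1-N1 and B5-H5 break, and all four can be read from the reaction as drawn, `[BH3-:5][NH3+:1].COC[C:3](c1ccccc1F)=[O:2]>>[BH2:5][NH2:1].COC[C@H:3](c1ccccc1F)[OH:2]`. As drawn, from left to right, this step is a transfer of two hydrogens from an amine borane to a carbonyl group.

Read the left side slowly. In `[BH3-:5][NH3+:1]`, N1 and B5 are bonded to each other. N1 carries a formal plus charge and the hydrogen H1, and B5 carries a formal minus charge and the hydrogen H5. In `COC[C:3](=[O:2])c1ccccc1F`, C3 is double-bonded to O2 and also bears a methoxymethyl group and a benzene ring with a fluorine on the ring carbon next to the point of attachment. On the right side, the former H5 is bonded to C3, the former H1 is bonded to O2, and C3-O2 drops to a single bond. So H1 has to travel from N1 to O2, and H5 has to travel from B5 to C3. The two hydrogens leave neighbouring atoms and arrive on neighbouring atoms.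

We need two conventions for the numbers. Energies are given in electronic energy at B3LYP-D3(BJ)/def2-SVP in the gas phase, unless something else is named, and a barrier is counted from the complex of the two partners. Bond orders are Wiberg bond orders in the IAO basis.

Now take the path from the reactant end. Keep your eye on H1, with N1 on one side and O2 on the other, and on H5, with B5 on one side and C3 on the other. In the calculation, at 25% of the stretch of the path in which the bonds change the electronic energy at B3LYP-D3(BJ)/def2-SVP in the gas phase is 7.8 kcal/mol above the complex of the two partners, with H1-O2 at 1.55 Å (bond order 0.15), H5-C3 at 1.71 Å (0.16), H1-N1 at 1.06 Å (0.75), B5-H5 at 1.25 Å (0.77).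

Where does the transition state lie on this path? The transition state comes at 40% of the stretch of the path in which the bonds change. Judged by how far the bond changes have come, the transition state is early.

How high does the path go at that point? The calculation arrives at a barrier in electronic energy above the complex of the two partners at B3LYP-D3(BJ)/def2-SVP in the gas phase that comes to 10.8 kcal/mol. Beside it stands a barrier in electronic energy above the complex of the two partners at ωB97M-V/def2-TZVP//B3LYP-D3(BJ)/def2-SVP in the gas phase that comes to 13.9 kcal/mol.

Now follow H1 itself. Do H1-O2 and H1-N1 change together, or one after the other? Along the path H1-O2 and H1-N1 change together. H1-O2 and H1-N1 are about equally far along at the transition state.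

And for H5, how do its two bonds compare at the transition state? B5-H5 and H5-C3 are about equally far along at the transition state.

Of the two bonds that break, which has come further at the transition state? B5-H5 is further along than H1-N1 at the transition state. Along the path the bonds change in one stage.

Go on to the other side of the saddle point and look again at H1 with O2 and H5 with C3. There, at 99% of the stretch of the path in which the bonds change the electronic energy at B3LYP-D3(BJ)/def2-SVP in the gas phase is 8.8 kcal/mol below the complex of the two partners, with H1-O2 at 0.97 Å (bond order 0.80), H5-C3 at 1.11 Å (0.85), H1-N1 at 1.96 Å (0.07), B5-H5 at 1.89 Å (0.07). The point at 99% of that stretch is not the path's end: its energy stands 6.5 kcal/mol above the minimum at the product end of the path. The calculation gives a reaction energy in electronic energy between the minima at the two ends of the path at B3LYP-D3(BJ)/def2-SVP in the gas phase that comes to -15.3 kcal/mol.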